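Read the groups off the drawing, here in `C[O:4][CH2:9][CH2:1]CO>>C[O+:4]=[CH-:9].OC[CH3:1]`: C9 carries O4, two hydrogens, one of them H9, and C1, and the other partner of O4 is a methyl group. C1 carries two hydrogens and a carbon that bears a hydroxyl group. Steps of two public data sets, computed anew, with the same pattern of forming, breaking and order-changing bonds between the same elements make up its class.

What is the reactant, then? You have one neutral molecule, a straight chain of three carbons with a methoxy group at one end and a hydroxyl group at the other. C9 is the chain carbon at the methoxy end, and C1 is the middle carbon. The methyl group on O4 and the carbon with the hydroxyl group stand outside the list of changing bonds.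

Which bonds change? Four of them, all around C9. C9-C1 breaks, so the chain comes apart and one molecule gives two. C9-H9 breaks in the same step, and C1-H9 forms: H9 leaves C9 and ends up on C1. That makes one bond formed and two broken. O4-C9 rises to a double bond. At the saddle point, three of the four named atoms, C1, H9 and C9, form a ring, and O4-C9 lies outside that ring.

And what do you have on the right? One product is ethanol, `[CH3:1]CO`, where C1 now bears three hydrogens as a methyl group. The other is `[CH-:9]=[O+:4]C`, where C9 bears a single hydrogen and a formal negative charge, and O4 bears a formal positive charge.

On geometries from B3LYP-D3(BJ)/def2-SVP throughout: electronic energies in the gas phase, with barriers from the minimum at the reactant end of the path. From M06-2X/def2-TZVP to ωB97M-V/def2-TZVP this step's barrier goes from 86.0 kcal/mol to 85.3 kcal/mol: by -0.7 kcal/mol. The class's own record, 223 steps computed alike: a median move of -0.8 kcal/mol, eight of ten from -2.2 kcal/mol to -0.2 kcal/mol: this step lies inside that span. Add the class's median to a barrier at M06-2X/def2-TZVP: in eight of ten or more of these steps the sum lay within 1.4 kcal/mol of the barrier at ωB97M-V/def2-TZVP; on a next step of the class allow for as much. This step's own sum, 85.2 kcal/mol, misses its barrier at ωB97M-V/def2-TZVP by 0.1 kcal/mol: within the allowance; taken as it is, the barrier at M06-2X/def2-TZVP misses that at ωB97M-V/def2-TZVP by 0.7 kcal/mol; this step is itself among the 223 steps counted.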